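In the alkyne `[CH:1]#[C:7]Cc1ccccn1`, C1 is the terminal carbon and bears one hydrogen, while C7, its partner in the triple bond, bears a methylene group that ties it to a pyridine ring at the ring carbon next to the nitrogen. In the sulfenic acid `C[S:2][OH:5]`, S2 carries a methyl group and O5, and O5 carries H5. The step as drawn is `c1ccc(C[C:7]#[CH:1])nc1.C[S:2][OH:5]>>C[S@@:2]([C:7](Cc1ccccn1)=[CH2:1])=[O:5]`. As drawn, from left to right, this step is a syn addition of a sulfenic acid to an alkyne over five centres, giving the vinyl sulfoxide. The product `[CH2:1]=[C:7](Cc1ccccn1)[S@:2](C)=[O:5]` has S2 bonded to C7, to the methyl group and to O5, and it is drawn with a defined configuration at sulfur. C7 bears S2 and the ring-bearing methylene group; C1 is a methylene end with two hydrogens, one of them the former H5. New on the product side are C7-S2 and C1-H5, and O5-H5 is gone: H5 passes from O5 to C1. C1-C7, a triple bond in the alkyne, is a double bond in the product. The sulfur-oxygen link, drawn single in the acid, is drawn double in the product, where O5 bears no hydrogen. The comparison is of electronic energies in the gas phase; both levels are run on one set of geometries, from B3LYP-D3(BJ)/def2-SVP; by reaction energy is meant the difference between the separate, relaxed molecules of the two sides. At M06-2X/def2-TZVP this step's reaction energy is -28.8 kcal/mol; at ωB97M-V/def2-TZVP it is -31.8 kcal/mol, a shift of -3.0 kcal/mol. Within the class, over 289 counted steps, shifts run from -3.4 kcal/mol to -2.6 kcal/mol in eight cases of ten, with a median of -2.9 kcal/mol; this step is among those counted and lies inside that span. For a further step in this class, its reaction energy at M06-2X/def2-TZVP less 2.9 kcal/mol stands for the one at ωB97M-V/def2-TZVP, with a margin of 0.5 kcal/mol, that span's farthest reach from its median; that margin is on the change of level alone. Applied to this step, the rule turns -28.8 kcal/mol into -31.7 kcal/mol (less 2.9 kcal/mol), where ωB97M-V/def2-TZVP gives -31.8 kcal/mol, 0.1 kcal/mol away, inside the margin.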